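What happens to the atoms in `CC[n:6]1[n:7][c:8](-c2ccc(OC)cc2)[o:4][c:3]1=O>>CC[N-:6][N+:7]#[C:8]c1ccc(OC)cc1.O=[C:3]=[O:4]`, and how high is the barrier of that step?

Start with what sits at the atoms that react. N6 carries an ethyl group, and C8 carries a benzene ring with a methoxy group para to its link to C8. C3 carries a carbonyl oxygen, and O4 is the ring oxygen between C3 and C8. N7 is joined to C8 by a double bond.

The step drawn here, read from left to right, is a loss of carbon dioxide from a 1,3,4-oxadiazol-2(3H)-one to a nitrile imine.

The reactant is a five-membered ring, closed in the order N6, N7, C8, O4, C3 and back to N6. Two bonds of that ring break: C8-O4 and N6-C3. The ring is then open, and its atoms divide between two molecules. One is carbon dioxide, built from C3, O4 and the carbonyl oxygen. C3-O4 rises to a double bond, so C3 ends with two double bonds to oxygen and no other neighbour. The other molecule is an open chain running from the ethyl group through N6, N7 and C8 to the aryl group. In this chain, C8 and N7 are drawn with a triple bond between them. N7 carries a formal positive charge and N6 a formal negative charge, while the reactant is drawn with no formal charges.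

Each barrier stands above the reactant at its lowest located minimum; nothing was optimised in a solvent model: the gas-phase geometries are kept, and the energy in such a model is computed on them as they are; the barriers told here are electronic energies, all at B3LYP-D3(BJ)/def2-SVP. This step's barrier is 47.4 kcal/mol in a conductor-like polarizable continuum model of acetonitrile and 48.3 kcal/mol in the SMD (solvation model based on density) continuum model of acetonitrile; that makes a shift of +0.9 kcal/mol. In the class as counted, 111 steps, the barrier shifts by a median of +0.5 kcal/mol, in eight of ten steps by +0.2 kcal/mol to +0.8 kcal/mol; this step belongs to those counted and lies above that span. With a further step of the class in view, to get the barrier in the SMD model of acetonitrile, add 0.5 kcal/mol to the one in the conductor-like model of acetonitrile; the margin that goes with the estimate is 0.3 kcal/mol, the span's greatest distance from the median; that margin is on the change of model alone; at 0.3 kcal/mol the margin is over half of the median's 0.5 kcal/mol: the rule says which way the barrier shifts rather than how far. Worked through for this step, 47.4 kcal/mol plus 0.5 kcal/mol equals 47.9 kcal/mol; in the SMD model of acetonitrile the calculation finds 48.3 kcal/mol, so that 0.4 kcal/mol lies between the two, outside the margin; with nothing added the gap would be 0.9 kcal/mol.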